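Student: What happens to this ring when it gives up its two nitrogen atoms, and how high is the barrier for that?

Tutor: Begin with the groups on the drawing, in the reaction as it stands: `N#CC[C:1]1=[CH:2][C@@H:6](c2ccccc2)[N:3]=[N:9][CH2:7]1>>N#CC[C:1](/[CH:2]=[CH:6]/c1ccccc1)=[CH2:7].[N:3]#[N:9]`. The step drawn here, read from left to right, is a retro-Diels-Alder loss of dinitrogen from a 3,6-dihydropyridazine to a diene.

C6 carries a phenyl group and one hydrogen, and it is a stereocentre as drawn. C7 is a methylene carbon with two hydrogens. Next to C7 stands C1, which bears a cyanomethyl group, with the cyano group one methylene away from the ring. C1 is joined by a double bond to C2, and C2 carries one hydrogen and links to C6. The ring of the reactant has six members, and two of them are nitrogen atoms joined to each other by a double bond. N3 is bonded to C6, and N9 is bonded to C7. Neither C1 nor C2 has a bond to nitrogen.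

Two bonds break: C6-N3 and C7-N9. N3 and N9 leave as dinitrogen, and N3-N9 rises to a triple bond. In the carbon skeleton, C2-C1 drops to a single bond, while C1-C7 and C6-C2 each rise to a double bond. The diene is an open chain with C7 as its methylene end and C6 as its phenyl-bearing end, and its C2-C6 double bond is drawn trans.

The geometries are those optimised in the gas phase, and a solvent model enters by single-point energies on them; the level is B3LYP-D3(BJ)/def2-SVP throughout, and the kind of energy is electronic; as its zero a barrier has the reactant at its lowest located minimum. This step's barrier is 7.5 kcal/mol in the gas phase and 7.7 kcal/mol in a conductor-like polarizable continuum model of toluene; the shift with the change of medium is +0.2 kcal/mol. Among the steps counted for the class, 345 in all, the shift of the barrier has +1.0 kcal/mol as its median and +0.5 kcal/mol to +1.2 kcal/mol as the span of eight in ten; this step belongs to those counted and lies below that span. For a further step that belongs to this class, its barrier in the gas phase plus 1.0 kcal/mol stands for the one in the conductor-like model of toluene; the margin on that is 0.5 kcal/mol, the span's greatest distance from the median; no error of a continuum model is in that margin, only the spread of the shift. On the present step 7.5 kcal/mol plus 1.0 kcal/mol comes out at 8.5 kcal/mol; the calculation in the conductor-like model of toluene gives 7.7 kcal/mol, a distance of 0.8 kcal/mol, outside the margin; without the 1.0 kcal/mol of the rule the gap is 0.2 kcal/mol, the smaller of the two: here the 1.0 kcal/mol takes the estimate further off.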